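`CCOC(=O)[C:9]1=[C:6](C(=O)OC)[CH2:4][C:2](=[O:8])[CH2:5]1`

C9 bears an ethyl ester group and C6 a methyl ester group in the labelled ketone `CCOC(=O)[C:9]1=[C:6](C(=O)OC)[CH2:4][C:2](=[O:8])[CH2:5]1`, and the ring's carbon-carbon double bond joins these two carbons. Next to them stand two methylene carbons: C4 is bonded to C6, and C5 is bonded to C9. Both methylene carbons are also bonded to the carbonyl carbon C2, which is double-bonded to O8. The ring of this ketone has five members.

What does the step make of this molecule? It is drawn as `CCOC(=O)[C:9]1=[C:6](C(=O)OC)[CH2:4][C:2](=[O:8])[CH2:5]1>>CCOC(=O)[C:9]([C:6](C(=O)OC)=[CH2:4])=[CH2:5].[C-:2]#[O+:8]`.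

The step drawn here, read from left to right, is a cheletropic loss of carbon monoxide from a cyclic ketone to a diene.

Which bonds break? Two bonds break, C4-C2 and C5-C2, and both of them end at the carbonyl carbon. They are the only ring bonds to C2, so the ring opens and C2 departs with O8 as a separate molecule.

What happens to the bonds that remain? C4-C6 rises to a double bond. C9-C5 rises to a double bond as well. C6-C9 drops to a single bond. C2-O8 rises to a triple bond.

What stays as it was? The two ester groups are drawn alike on both sides of the arrow, with the same carbon-oxygen bonds and the same ethyl and methyl groups, and each remains on its own carbon.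

What is new in the products? The diene `[CH2:4]=[C:6]([C:9](=[CH2:5])C(=O)OCC)C(=O)OC` has no ring and ends in two methylene carbons, C4 and C5. Carbon monoxide `[C-:2]#[O+:8]` is drawn with a formal negative charge on C2 and a formal positive charge on O8.

In this class one molecule passes through the saddle point; level, geometries and harmonic frequencies: B3LYP-D3(BJ)/def2-SVP, gas phase; both barriers count from the reactant at its lowest located minimum.

The energy that vibrations keep at absolute zero, the zero-point energy, differs between starting point and saddle point: that difference is added.

The barrier goes from 54.1 kcal/mol in electronic energy to 51.7 kcal/mol with zero-point energy: by -2.4 kcal/mol.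

In the 383 reactions counted for this class the median correction is -2.5 kcal/mol, four in five from -2.8 kcal/mol to -2.3 kcal/mol.

For a further reaction of the class: its electronic barrier less 2.5 kcal/mol, margin 0.3 kcal/mol: enough in at least four of five counted reactions.

Here: 54.1 kcal/mol less 2.5 kcal/mol leaves 51.6 kcal/mol, against 51.7 kcal/mol computed: 0.1 kcal/mol apart, inside the margin.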